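`CC(C)[C:1]1=[C:7](C(F)(F)F)[CH2:8][N:3]=[N:2][CH2:5]1`

An isopropyl group sits on C1 and a trifluoromethyl group on C7 in the reaction `CC(C)[C:1]1=[C:7](C(F)(F)F)[CH2:8][N:3]=[N:2][CH2:5]1>>CC(C)[C:1]([C:7](C(F)(F)F)=[CH2:8])=[CH2:5].[N:3]#[N:2]`. The step drawn here, read from left to right, is a retro-Diels-Alder loss of dinitrogen from a 3,6-dihydropyridazine to a diene. The reactant `CC(C)[C:1]1=[C:7](C(F)(F)F)[CH2:8][N:3]=[N:2][CH2:5]1` is a ring of six atoms that holds a nitrogen-nitrogen double bond and a carbon-carbon double bond. The reacting carbons C5 and C8 are methylene carbons, each with two hydrogens and no further substituent. C7, with its trifluoromethyl group, is the neighbour of C8, and C1, with its isopropyl group, is the neighbour of C5. The two bonds that break are C8-N3 and C5-N2, and with them the ring is gone. The product side holds two molecules, the diene `[CH2:5]=[C:1]([C:7](=[CH2:8])C(F)(F)F)C(C)C` and dinitrogen `[N:3]#[N:2]`. In the diene, C8-C7 rises to a double bond and C1-C5 rises to a double bond, while C7-C1 drops to a single bond. C8 and C5 are its two terminal methylene ends, and C7 and C1 are its two inner carbons. In dinitrogen, N2-N3 rises to a triple bond. No bond on the product side joins a pair of atoms that stood unbonded in the reactant. Energies, geometries and harmonic frequencies alike come from B3LYP-D3(BJ)/def2-SVP, gas phase; both reaction energies are differences between the separate, relaxed molecules of the two sides, product side less reactant side; the class is one in which one molecule becomes two; free energies are for ideal gases at 298.15 K, each species at 1 atm. This step has an electronic reaction energy of -27.9 kcal/mol; in free energy it stands at -42.1 kcal/mol: a correction of -14.2 kcal/mol. One molecule ends as two, so vibration has turned into free motion: the entropy term alone comes to -11.7 kcal/mol; the rest of the correction, -2.5 kcal/mol, is zero-point energy and thermal enthalpy. Over all 8,144 computed steps in which one molecule becomes two, whatever their class, none larger than 24 non-hydrogen atoms, the median correction is -15.1 kcal/mol, four in five from -17.1 kcal/mol to -13.3 kcal/mol; where no class is known, take 15.1 kcal/mol off the electronic reaction energy and keep a margin of 2.0 kcal/mol. That margin comes from the steps counted, most of which lose a small molecule, and does not hold for every class: many steps that split a molecule take off about 18 kcal/mol. Among 345 counted steps of this class the median correction is -14.8 kcal/mol; -15.4 kcal/mol to -14.1 kcal/mol holds four in five; this step's own correction lies inside that range. Knowing the class sharpens the estimate: take 14.8 kcal/mol off the electronic reaction energy of a further step to reach the one in free energy, margin 0.7 kcal/mol, that range's farthest reach from its median; what the margin covers is the correction's spread, not the error of a reaction energy. For this step the coarser estimate is -43.0 kcal/mol, the computed value -42.1 kcal/mol: 0.9 kcal/mol away, inside the coarser rule's margin of 2.0 kcal/mol. The class's rule yields -27.9 kcal/mol less 14.8 kcal/mol, that is -42.7 kcal/mol, and leaves 0.6 kcal/mol to the computed -42.1 kcal/mol: inside the class's margin of 0.7 kcal/mol; of the two the class's rule lands nearer. On the same geometries the more reliable ωB97M-V/def2-TZVP gives this step an electronic reaction energy of -34.4 kcal/mol.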